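On seeing the structures, the forecaster thought of the acetate group and its carbonyl oxygen. The step as drawn is `N(=C(C1CC1)C1CC1)O[CH2:5][C@H:9]([O:8][C:4](=[O:3])C)CNc1cccc(C)c1>>[OH:3][C:4](=[O:8])C.C1C(C1)C(=NO/[CH:5]=[CH:9]/CNc1cccc(C)c1)C1CC1`. The drawing shows a loss of acetic acid from an acetate.

In the reactant, O8 links the acetate carbon C4 to C9. C9 also carries the methylene arm to the nitrogen of the aryl amine. Its neighbour C5 bears H5 and the oxygen of the oxime ether, and the oxime carbon carries two cyclopropyl groups. As drawn, O3-H5 forms, while O8-C9 and C5-H5 break. C4-O3 becomes single, C4-O8 rises to a double bond, and C9-C5 turns into a double bond.

The forecaster pictured a concerted cyclic elimination with O3 reaching across to take H5 from C5. It reasoned that O8-C9 should stretch well ahead of the proton transfer. The forecaster expected partial positive charge on C9 and partial acetate character on the ester group. It reasoned that a secondary carbon at C9 should normally help. The forecaster argued that the aminomethyl arm and the oxygen on C5 should withdraw electron density and offset part of that benefit. It also reasoned that this oxygen should make H5 somewhat more acidic. The forecaster inferred that the proton transfer should be slightly more advanced than in a simple alkyl acetate. The nitrogen lone pair was thought to be too delocalised and too poorly placed to give much help.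

For the height of the barrier, the forecaster reasoned from the activation energies of simple secondary acetates. It judged that the cyclic transition state should freeze only a few rotors. The free energy barrier should then stay close to the enthalpy barrier, the forecaster concluded. It thought that a weak contact from the amine hydrogen in the reactant could raise the barrier a little. For the geometry, it expected a strong stretch of O8-C9 and a proton roughly central in its transfer from C5.

Both geometries and energies were computed with OrbMol v2, a neural network potential. The potential was fitted to ωB97M-V/def2-TZVPD. A small network trained on similar steps at the potential's target DFT level corrected each electronic energy. Counting starts at the path's first minimum, with gas-phase free energy (298 K, 1 atm, Grimme's treatment of low modes). Setting the two sides of the step against each other, the computation returns a reaction energy that comes to 2.7 kcal/mol from one end of the path to the other, where the products remain together as one complex. For the climb to the saddle point, it arrives at a barrier of 44.3 kcal/mol. The blind forecast of 44.0 kcal/mol for the barrier was 0.3 kcal/mol too low. The barrier comes from a single starting conformer.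

The geometry comes next, beginning at the ester oxygen. The reactant has O8-C9 measuring 1.45 Å at the reactant end of the path, and the saddle point has O8-C9 of length 2.08 Å in the transition structure. The guess of 2.15 Å for O8-C9 proved 0.07 Å too long.

The Wiberg bond orders stem from GFN2-xTB. The optimised saddle point carries a bond order of 0.27 for O8-C9 at the transition state and a bond order of 0.36 for O3-H5. Around the acetate carbon, the same structure has a bond order of 1.41 for C4-O3 and a bond order of 1.49 for C4-O8. Between C9 and C5, it has a bond order of 1.38 for C9-C5, and at the hydrogen on C5 it has a bond order of 0.45 for C5-H5.

At O3, the saddle point has O3-H5 of length 1.32 Å at the transition state, and the product has an O3-H5 distance of 0.98 Å at the end of the path. The remaining distance belongs to the hydrogen on C5. Here the reactant has a C5-H5 separation of 1.09 Å at the reactant end, and the saddle point has C5-H5 of length 1.30 Å at the saddle. The guess of 1.32 Å for C5-H5 was 0.02 Å too long. Thermal terms were taken from the potential without the correction.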